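What could the forecaster see, and what could it not? It saw the structures, the bonds that change, the level and the medium; it saw no number from the calculation. The step as drawn is `C/[N:7]=[C:3](\c1ccoc1)[O:5][C:4](C)=O>>C[N:7]([C:3](c1ccoc1)=[O:5])[C:4](C)=O`. The step drawn here, read from left to right, is a Mumm rearrangement.

What can anyone read off that drawing? The reactant `C/[N:7]=[C:3](/[O:5][C:4](C)=O)c1ccoc1` carries an acetyl group on O5, a methyl group on N7 and a furan ring on C3. The product `C[C:4](=O)[N:7](C)[C:3](=[O:5])c1ccoc1` has the same acetyl group on N7. N7-C4 forms and O5-C4 breaks. C3 stays bonded to both O5 and N7, but C3-O5 rises to a double bond and C3-N7 drops to a single bond.

The drawing gives neither the height of the barrier nor the shape of the saddle point, so both had to be reasoned out. From the structures one would expect C4 to pass from O5 to N7 through a cyclic arrangement of N7, C3, O5 and C4. C4 should become roughly tetrahedral on the way. The forecaster reasoned that a shift of this kind should be costly with no proton carrier to assist it. The forecaster argued that oxygen would leave more readily once nitrogen had engaged, and it expected N7-C4 to stay longer than O5-C4 at the transition state. The forecaster pictured O5-C4 as stretched and still unbroken there. The forecaster assumed a synchronous arrangement in a step that would release energy; it concluded that the transition state should be central.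

What has to be fixed before a height means anything? Barriers are counted from the minimum at the reactant end of the path; unless something else is named they are given in electronic energy, in the gas phase, at PBE0-D3(BJ)/def2-TZVP//B3LYP-D3(BJ)/def2-SVP.

How high, then, is the climb? The calculation gives a barrier in electronic energy above the minimum at the reactant end of the path at PBE0-D3(BJ)/def2-TZVP//B3LYP-D3(BJ)/def2-SVP in the gas phase that comes to 15.1 kcal/mol. The blind forecast of 31.0 kcal/mol for the barrier in electronic energy above the minimum at the reactant end of the path at PBE0-D3(BJ)/def2-TZVP//B3LYP-D3(BJ)/def2-SVP in the gas phase lies 15.9 kcal/mol over the calculated value.

And what separates the two ends of the path? Here the answer is a reaction energy of -18.8 kcal/mol in electronic energy between the minima at the two ends of the path at PBE0-D3(BJ)/def2-TZVP//B3LYP-D3(BJ)/def2-SVP in the gas phase.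

Next comes the geometry, and each length needs a reference before it can be judged. As a yardstick for the forming bond, the calculation offers N7-C4 at 1.42 Å at the product end of the path. The optimised structure has N7-C4 at 1.90 Å at the transition state. The forecast of 1.95 Å for N7-C4 is 0.05 Å longer than the calculated value and counts as a hit.

The breaking bond has its yardstick in the reactant, with O5-C4 at 1.38 Å at the reactant end of the path. The computed saddle point then has O5-C4 at 1.74 Å at the transition state. The forecast of 1.75 Å for O5-C4 is 0.01 Å longer than the calculated value and counts as a hit.

A length tells where two atoms stand, so a second measure comes in here. By bond order is meant the Wiberg bond order in the IAO basis, by charge the IAO charge, at B3LYP-D3(BJ)/def2-SVP. The computed saddle point carries an N7-C4 bond order of 0.42 at the transition state and an O5-C4 bond order of 0.49. Around C3 there stand a C3-O5 bond order of 1.26 and a C3-N7 bond order of 1.53.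

What do the atoms themselves show? Each charge needs its reactant value beside it. On the oxygen, compare O5 with a charge of -0.34 e at the reactant end of the path and O5 with a charge of -0.45 e at the transition state. On the nitrogen, compare N7 with a charge of -0.32 e at the reactant end of the path and N7 with a charge of -0.28 e at the transition state. The migrating carbon shows C4 with a charge of 0.53 e at the reactant end of the path and C4 with a charge of 0.51 e at the transition state.

How far along the path is each bond? For the forming bond, N7-C4 stands at 39% of its change in bond order. For the breaking bond, O5-C4 stands at 51% of its change in bond order. On average the two forming and breaking bonds stand at 45% of their change in bond order.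

Where, then, does the saddle point stand? The blind forecast that the transition state would be central holds: the saddle point is central.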